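What happens to the ring in this step, and how much should I allow for on the barrier of the next step of the same kind?

Start with the two groups on the left-hand molecule: in `C[c:4]1[n:8][n:6][n:2](-c2cccnc2)[n:7]1>>C[C:4]#[N+:7][N-:2]c1cccnc1.[N:8]#[N:6]`, a methyl group sits on C4, and a pyridine ring sits on N2, joined through the ring carbon meta to the pyridine nitrogen.

As drawn, from left to right, this step is a loss of dinitrogen from a 2,5-disubstituted tetrazole to a nitrile imine.

Now walk patiently round the five-membered ring of the reactant, which holds one carbon and four nitrogens. From C4 you pass N8, N6, N2 and N7, and N7 closes the ring back to C4. The two atoms that carry substituents, C4 and N2, are not neighbours: N7 stands between them on one side, and the pair N8 and N6 stands between them on the other. N6, N7 and N8 carry no substituent at all, and the reactant has no formal charges.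

Two bonds must break, one at each end of the pair N8 and N6: C4-N8 breaks and N2-N6 breaks. The pair leaves as one molecule, dinitrogen, and N6-N8 is the triple bond of that molecule. No bond inside the pyridine ring or the methyl group changes.

What stays behind is an open chain of C4, N7 and N2, and the five-membered ring is gone. C4-N7 is a triple bond in this chain, N7 bears a formal positive charge and N2 a formal negative charge. C4 keeps its methyl group, N2 keeps its pyridine ring, and the molecule as a whole is neutral.

Gas phase, electronic energies, barriers from the minimum at the reactant end of the path; the geometries come from B3LYP-D3(BJ)/def2-SVP.

From B3LYP-D3(BJ)/def2-SVP to ωB97M-V/def2-TZVP this step's barrier goes from 37.7 kcal/mol to 45.5 kcal/mol: by +7.8 kcal/mol.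

The 40 steps of its class computed alike show +7.5 kcal/mol in the median for that change, eight of ten between +7.2 kcal/mol and +7.8 kcal/mol: this step lies at the upper edge of that span.

In eight of ten or more of these steps the class's median, added to the barrier at B3LYP-D3(BJ)/def2-SVP, gave the barrier at ωB97M-V/def2-TZVP to within 0.3 kcal/mol: on a next step of the class computed alike allow for that much.

For this step too the sum came within the allowance: 45.2 kcal/mol, 0.3 kcal/mol from its barrier at ωB97M-V/def2-TZVP.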